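Which groups sit on the reacting atoms of `[N-:5]=[N+:6]=[O:3].COC[C:9](C(=O)OC)=[CH2:1]>>COC[C@@:9]1(C(=O)OC)[O:3][N:6]=[N:5][CH2:1]1`? In the alkene, C9 carries a methoxymethyl group and a methyl ester group, and its double-bond partner C1 is a methylene end with two hydrogens. In nitrous oxide, the chain runs N5, N6, O3: the terminal N5 has a formal negative charge, the central N6 has a formal positive charge, and O3 stands at the other end, double-bonded to N6.

As drawn, from left to right, this step is a 1,3-dipolar cycloaddition of nitrous oxide to an alkene.

Which bonds change? Two bonds form: O3-C9 joins the oxygen end of nitrous oxide to the alkene carbon with the two groups, and N5-C1 joins its nitrogen end to the methylene carbon. C9-C1 drops to a single bond, and O3-N6 drops to a single bond.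

What is new in the product? A five-membered ring of C9, O3, N6, N5 and C1 has appeared, and the formal charges are gone. C9 now bears O3 beside its two groups and is drawn as a stereocentre with one configuration.

Electronic energies in the gas phase, barriers from the separated molecules; both levels on geometries from B3LYP-D3(BJ)/def2-SVP.

At M06-2X/def2-TZVP this step's barrier is 31.5 kcal/mol, at ωB97M-V/def2-TZVP 28.2 kcal/mol: a move by -3.3 kcal/mol. Eight of ten of the 79 steps of its class computed alike show a move between -3.5 kcal/mol and -2.7 kcal/mol, with a median of -3.1 kcal/mol: this step lies inside that span. For a next step computed alike expect the barrier at ωB97M-V/def2-TZVP within 0.4 kcal/mol of its barrier at M06-2X/def2-TZVP plus the class's median: it held in eight of ten or more of these steps. For this step the sum of 31.5 kcal/mol and the median is 28.4 kcal/mol; the barrier at ωB97M-V/def2-TZVP is 28.2 kcal/mol, 0.2 kcal/mol away, within the allowance; without the median the distance is 3.3 kcal/mol. This step belongs to the 79 steps counted.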